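`C[C@]1(CC#N)[NH:6][CH2:9]1`

Notes to self on the aziridine proton shift. The ring in which the bonds change has three atoms at the saddle point: N6, C9 and H9. That is all that takes part. The whole step is `C[C@]1(CC#N)[NH:6][CH2:9]1>>C[C@]1(CC#N)[NH2+:6][CH-:9]1`.

Reading the reactant `C[C@]1(CC#N)[NH:6][CH2:9]1`: N6 and C9 are bonded neighbours in the small ring, whose remaining carbon carries the methyl group and the cyanomethyl arm. H9 starts on C9. In the product `C[C@]1(CC#N)[NH2+:6][CH-:9]1` it sits on N6. Two bonds change: C9-H9 breaks and N6-H9 forms. As drawn, N6 ends with a formal positive charge and two hydrogens, and C9 ends with a formal negative charge and one hydrogen. Neutral molecule in, charge-separated isomer out, with the skeleton untouched.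

Questions to keep open. How high is the barrier for moving H9 between two atoms that are already bonded to each other? How much energy separates the two minima? And how much does the barrier move when the level is changed?

Convention before any number: what follows is electronic energy at B3LYP-D3(BJ)/def2-SVP in the gas phase wherever nothing else is named, with each barrier counted from the minimum at the reactant end of the path. The saddle point and the minima on both sides were optimised at that level, and the other levels are single points on those geometries.

At the geometry's own level the calculation gives a 68.3 kcal/mol barrier in electronic energy above the minimum at the reactant end of the path at B3LYP-D3(BJ)/def2-SVP in the gas phase. For the two ends it gives a reaction energy of 54.6 kcal/mol in electronic energy between the minima at the two ends of the path at B3LYP-D3(BJ)/def2-SVP in the gas phase.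

Now the same functional with the dispersion term left off. The calculation gives a 68.7 kcal/mol barrier in electronic energy above the minimum at the reactant end of the path at B3LYP/def2-SVP//B3LYP-D3(BJ)/def2-SVP in the gas phase. As for the shift, going from B3LYP-D3(BJ)/def2-SVP to B3LYP/def2-SVP//B3LYP-D3(BJ)/def2-SVP, in electronic energy in the gas phase, moves the barrier, counted from the minimum at the reactant end of the path, by 0.4 kcal/mol, which counts as about the same. The two minima are separated by a reaction energy of 55.1 kcal/mol in electronic energy between the minima at the two ends of the path at B3LYP/def2-SVP//B3LYP-D3(BJ)/def2-SVP in the gas phase.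

Next functional, next basis set. Here the calculation gives a 69.4 kcal/mol barrier in electronic energy above the minimum at the reactant end of the path at M06-2X/def2-TZVP//B3LYP-D3(BJ)/def2-SVP in the gas phase. Against the home level, going from B3LYP-D3(BJ)/def2-SVP to M06-2X/def2-TZVP//B3LYP-D3(BJ)/def2-SVP, in electronic energy in the gas phase, raises the barrier, counted from the minimum at the reactant end of the path, by 1.1 kcal/mol. Alongside it comes a reaction energy of 53.9 kcal/mol in electronic energy between the minima at the two ends of the path at M06-2X/def2-TZVP//B3LYP-D3(BJ)/def2-SVP in the gas phase.

The remaining functional, same basis set as the one just above. The calculation gives a 67.0 kcal/mol barrier in electronic energy above the minimum at the reactant end of the path at ωB97M-V/def2-TZVP//B3LYP-D3(BJ)/def2-SVP in the gas phase. For the two ends it gives a reaction energy of 52.7 kcal/mol in electronic energy between the minima at the two ends of the path at ωB97M-V/def2-TZVP//B3LYP-D3(BJ)/def2-SVP in the gas phase. For the shift, going from B3LYP-D3(BJ)/def2-SVP to ωB97M-V/def2-TZVP//B3LYP-D3(BJ)/def2-SVP, in electronic energy in the gas phase, lowers the barrier, counted from the minimum at the reactant end of the path, by 1.3 kcal/mol.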